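`C/[CH:9]=[CH:5]/CO.Fc1cc(F)cc([C:4](=[O:10])[O:8][OH:6])c1>>C[C@@H:9]1[C@@H:5](CO)[O:6]1.Fc1cc(F)cc([C:4]([OH:10])=[O:8])c1`

`C/[CH:9]=[CH:5]/Cl.Fc1cc(F)cc([C:4](=[O:10])[O:8][OH:6])c1>>C[C@@H:9]1[C@@H:5](Cl)[O:6]1.Fc1cc(F)cc([C:4]([OH:10])=[O:8])c1`

The two reactions drawn here belong to one class: read from left to right, each is an epoxidation of an alkene by a peracid (the Prilezhaev reaction).

The single change between the two drawings stands on C5: the hydroxymethyl member carries a hydroxymethyl group there, attached through its methylene carbon, and the chloro member carries a chlorine atom. Everything else is common to both. C5 is doubly bonded to C9, and C9 bears a methyl group; the methyl group and the group on C5 are drawn trans across the double bond. The oxidant in both reactions is a peracid: a benzene ring with fluorine atoms at the two meta positions and a peroxycarboxylic acid group, in which C4 is doubly bonded to O10 and singly bonded to O8, and the chain continues through O6 to H6. The atom delivered to the alkene is O6. C9-O6 and C5-O6 form, while O6-O8 and O6-H6 break. H6 ends on O10, where the H6-O10 bond forms. C9-C5 drops to a single bond, O8-C4 rises to a double bond, and C4-O10 drops to a single bond. C5 is one of the two alkene carbons that gain a bond to oxygen, and the varied group sits directly on it. One product is an epoxide, a three-membered ring of C5, C9 and O6, with the methyl group on C9 and the varied group on C5. The other is the benzoic acid with the same two fluorine atoms.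

A barrier means, for both members, the height above the separated molecules; no structure is optimised anew in the solvent model: the geometries are the gas-phase ones; electronic energy and the level B3LYP-D3(BJ)/def2-SVP apply to every barrier here; no lower barrier is named where the two lie within 1.0 kcal/mol. In the gas phase, the hydroxymethyl member has a barrier of 5.0 kcal/mol and the chloro member one of 12.0 kcal/mol: the two lie 7.0 kcal/mol apart, and the hydroxymethyl member has the lower barrier. In a conductor-like polarizable continuum model of acetonitrile the barrier is 5.2 kcal/mol for the hydroxymethyl member and 10.1 kcal/mol for the chloro member: the hydroxymethyl member has the lower barrier, by 4.9 kcal/mol. Going from the gas phase to the conductor-like model of acetonitrile, the barrier of the hydroxymethyl member moves by +0.2 kcal/mol, that of the chloro member by -1.9 kcal/mol; taken as the chloro member's barrier less the hydroxymethyl member's, the gap is +7.0 kcal/mol in the gas phase and +4.9 kcal/mol in the conductor-like model of acetonitrile, a move of 2.1 kcal/mol. For the 539 pairs counted in this class, which 397 reactions make up, the sizes of the moves have these medians: 1.7 kcal/mol for a barrier, 0.5 kcal/mol for a gap; for eight of ten gaps the move is 1.3 kcal/mol or less; of the 380 pairs whose gap is called in the gas phase, the order in the conductor-like model of acetonitrile is the same in 320, the reverse in 3 and too close to call in 57; this pair is among those counted. Should a further pair of this class come up, the gap in the gas phase stands for the gap in the conductor-like model of acetonitrile, give or take 1.3 kcal/mol in eight cases of ten; a barrier by itself moves by 1.7 kcal/mol in the median, at least twice as far as a gap (0.5 kcal/mol); the 1.3 kcal/mol comes from the spread of the gaps' moves and says nothing of the error of the continuum model. With 2.1 kcal/mol, the move of this pair's gap lies beyond the allowance of 1.3 kcal/mol; and the order stands: the lower barrier is the hydroxymethyl member's in the gas phase and in the conductor-like model of acetonitrile.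

How often such an estimate holds was counted on some computed cases of the class; for further cases it may hold less often.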